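`FC(F)[C:9]#[N+:1][S-:8].CCO[CH:7]=[C:5](C)C>>CCO[C@@H:7]1[S:8][N:1]=[C:9](C(F)F)[C:5]1(C)C`

`FC(F)[C:9]#[N+:1][S-:8].C[C:5](C)=[CH:7]C=O>>C[C:5]1(C)[C:9](C(F)F)=[N:1][S:8][C@H:7]1C=O`

As drawn, from left to right, either reaction is a 1,3-dipolar cycloaddition of a nitrile sulfide to an alkene.

One group is swapped between these two drawings: the ethoxy member has an ethoxy group on C7 of the alkene, and the formyl member has a formyl group in that same spot. In the ethoxy member an oxygen is the atom attached to C7; in the formyl member it is the carbonyl carbon. The nitrile sulfide is the same molecule in both reactions: a chain of C9, N1 and S8, with a triple bond C9-N1, a plus charge on N1, a minus charge on S8 and a difluoromethyl group on C9. The alkene has its double bond at C5-C7. C5 bears two methyl groups, and C7 bears one hydrogen and the swapped group. In both reactions two bonds form, C9-C5 and S8-C7, and none breaks outright. C5-C7 drops to a single bond, C9-N1 is drawn as a double bond in the product, and the formal charges on N1 and S8 are gone. The swapped group sits directly on a reacting atom: C7 takes the new bond to S8. Each product is a five-membered ring of three carbons, one sulfur and one nitrogen.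

Each structure is the one optimised at B3LYP-D3(BJ)/def2-SVP, whatever the level of its energy; gaps of 1.0 kcal/mol or less are left uncalled; the zero of both barriers is the separated molecules; the kind of energy and the medium stay the same throughout: electronic energy, in the gas phase. At M06-2X/def2-TZVP one finds a barrier of 6.1 kcal/mol for the ethoxy member and of 8.7 kcal/mol for the formyl member: the two lie 2.6 kcal/mol apart, and the ethoxy member has the lower barrier. For the ethoxy member the barrier at ωB97M-V/def2-TZVP is 5.3 kcal/mol, for the formyl member it is 7.7 kcal/mol: the two lie 2.4 kcal/mol apart, and the ethoxy member has the lower barrier. With the change of level the ethoxy member's barrier moves by -0.8 kcal/mol and the formyl member's by -1.0 kcal/mol; the formyl member's barrier less the ethoxy member's makes a gap of +2.6 kcal/mol before the change and of +2.4 kcal/mol after, a move of 0.2 kcal/mol. Over 1,039 counted pairs, made of 586 reactions of this class, barriers move by 1.3 kcal/mol in the median, gaps by 0.3 kcal/mol, each taken without its sign; in eight of ten pairs the gap moves by 0.5 kcal/mol at most; where the gap is called at M06-2X/def2-TZVP, in 696 pairs, the order holds at ωB97M-V/def2-TZVP in 641, turns in none and is too close to call in 55; the count takes in this pair too. As for a further pair of this class, the gap at M06-2X/def2-TZVP carries over to ωB97M-V/def2-TZVP as it is, within 0.5 kcal/mol in eight cases of ten; a single barrier is another matter: its median move, 1.3 kcal/mol, is at least twice the gap's, 0.3 kcal/mol; these numbers leave aside how near either level comes to the truth. Worked on this pair: a move of 0.2 kcal/mol, within the allowance of 0.5 kcal/mol; and the order stands: the lower barrier is the ethoxy member's at M06-2X/def2-TZVP and at ωB97M-V/def2-TZVP.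

How often such an estimate holds was counted on some computed cases of the class; for further cases it may hold less often.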